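Look at the step as drawn, `CC[C:3]1=[CH:7][CH:4]=[CH:2][C@:9]1(C)[C:6](=O)OC>>CC[C@@:3]1([C:6](=O)OC)[CH:7]=[CH:4][CH:2]=[C:9]1C`: which bonds have to be made and broken? C6-C3 has to be made, and C6-C9 has to be broken. As drawn, from left to right, this step is a [1,5]-sigmatropic shift of an acyl group around a cyclopentadiene ring.

What is the reactant? It is a five-membered ring of carbon atoms, C3, C7, C4, C2 and C9, with double bonds drawn at C3-C7 and C4-C2. What does each ring atom carry? C7, C4 and C2 each bear one hydrogen. C3 bears an ethyl group. C9 is the one ring atom outside both double bonds, and it has four carbon neighbours: C2 and C3 in the ring, a methyl group, and C6. And C6? That is the carbonyl carbon of a methyl ester group, and the whole ester group goes with it. C3 and C9 are direct neighbours in the ring, so the ester group changes its place by one ring position.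

What must the double bonds do in the same step? C3-C7 drops to a single bond, and so does C4-C2. C9-C2 rises to a double bond, and so does C7-C4. You can count four ring bonds that change their order, on top of the one bond made and the one broken. Every hydrogen stays on its carbon, and the ethyl and methyl groups stay on the atoms that carried them.

What is new in the product? C3 is now the ring atom outside both double bonds, bearing the ethyl group and the ester group, and C9 bears the methyl group and takes part in a double bond. The drawn stereocentre stands at C9 in the reactant and at C3 in the product.

On geometries from B3LYP-D3(BJ)/def2-SVP throughout: electronic energies in the gas phase, with barriers from the reactant at its lowest located minimum. At B3LYP-D3(BJ)/def2-SVP this step's barrier is 31.1 kcal/mol, at ωB97M-V/def2-TZVP 33.8 kcal/mol: a move by +2.7 kcal/mol. The class's own record, 136 steps computed alike: a median move of +2.2 kcal/mol, eight of ten from 0.0 kcal/mol to +3.3 kcal/mol: this step lies inside that span. A next step of this class computed alike: its barrier at B3LYP-D3(BJ)/def2-SVP plus the class's median, give or take 2.2 kcal/mol, is what to expect at ωB97M-V/def2-TZVP: it held in eight of ten or more of these steps. On this step itself 31.1 kcal/mol with the median added gives 33.3 kcal/mol, 0.5 kcal/mol from the 33.8 kcal/mol at ωB97M-V/def2-TZVP: within that allowance; taken as it is, the barrier at B3LYP-D3(BJ)/def2-SVP misses that at ωB97M-V/def2-TZVP by 2.7 kcal/mol; this step is itself among the 136 steps counted.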